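Bonds to make and break in `N=[C:6](N)[NH2:9].C[C:7](C)=[NH:8]>>[H]/N=[C:6](/N)[NH:8][C:7](C)(C)[NH2:9]`: C7-N9 and N8-C6 have to be made, and C6-N9 has to be broken. Its class: steps of two public data sets, computed anew, in which bonds between the same elements form, break and change their order in the same pattern.

Two small molecules on the left. One is guanidine, `N=[C:6](N)[NH2:9]`. Its central carbon is C6, which carries three nitrogens: one by a double bond and two by single bonds. N9 is one of the two single-bonded nitrogens, an amino nitrogen with two hydrogens on it. The other molecule is the imine of acetone, `C[C:7](C)=[NH:8]`. Here C7 carries two methyl groups and a double bond to N8, and N8 carries one hydrogen. Neither molecule has a ring as drawn, and neither has a formal charge.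

Now the changes, as drawn. The amino nitrogen N9 swaps carbons: C6-N9 breaks and C7-N9 forms. N8 stays attached to C7, but C7-N8 drops to a single bond, and N8-C6 forms. That makes two bonds formed and one broken, and no hydrogen changes its atom between the two drawn sides. The reacting atoms C6, N9, C7 and N8 form a ring of four atoms at the saddle point.

The product is `[H]/N=[C:6](/N)[NH:8][C:7](C)(C)[NH2:9]`. New in it: N8 bridges C6 and C7 and bears one hydrogen, C7 bears two nitrogens and two methyl groups, and C6 bears N8 in place of N9, beside its untouched double-bonded nitrogen and its other amino group.

Gas phase, electronic energies, barriers from the separated molecules; the geometries come from B3LYP-D3(BJ)/def2-SVP. The barrier of this step: 56.7 kcal/mol at B3LYP/def2-SVP; 49.6 kcal/mol at B3LYP-D3(BJ)/def2-SVP; the move, -7.1 kcal/mol. Its class, 106 steps computed alike, has a median of -6.7 kcal/mol for that change, with eight of ten from -8.1 kcal/mol to -5.1 kcal/mol: this step lies inside that span. For a next step of this class computed alike: add the class's median to the barrier at B3LYP/def2-SVP and allow for 1.6 kcal/mol: in eight of ten or more of these steps the sum lay that near the barrier at B3LYP-D3(BJ)/def2-SVP. For this step too the sum came within the allowance: 50.0 kcal/mol, 0.4 kcal/mol from its barrier at B3LYP-D3(BJ)/def2-SVP; taken as it is, the barrier at B3LYP/def2-SVP misses that at B3LYP-D3(BJ)/def2-SVP by 7.1 kcal/mol; this step is itself among the 106 steps counted.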